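`CN(C)C(=O)[C:9]1=[CH:8][CH:7]=[CH:4][C@H:3]1[SiH:1](C)C`

Which groups sit on the reacting atoms? The reactant is built on a five-membered carbon ring. C9 carries a dimethylamide group through its carbonyl carbon. C3, the ring neighbour of C9, carries one hydrogen and a dimethylsilyl group, whose silicon is Si1. Si1 bears two methyl groups and one hydrogen. C8, C7 and C4 carry one hydrogen each. The reaction as drawn is `CN(C)C(=O)[C:9]1=[CH:8][CH:7]=[CH:4][C@H:3]1[SiH:1](C)C>>CN(C)C(=O)[C@:9]1([SiH:1](C)C)[CH:8]=[CH:7][CH:4]=[CH:3]1`.

How do the ring bonds lie on the left side? C9 is double-bonded to C8, C7 is double-bonded to C4, and a single bond joins C8 to C7. C3 is the one ring carbon with four single bonds, and it stands between C4 and C9. The ring is a cyclopentadiene.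

Which bonds to silicon change? Si1-C3 breaks. Si1-C9 forms. The dimethylsilyl group leaves C3 and ends on C9, the neighbouring ring carbon, in the same step. C9 now carries the dimethylsilyl group and the dimethylamide group on one carbon.

What happens to the ring bonds in the same step? C3-C4 rises to a double bond. C8-C7 rises to a double bond. C9-C8 drops to a single bond. C7-C4 drops to a single bond. The product ring again holds two double bonds with one single bond between them, and C9 is now the one ring carbon with four single bonds.

What stays as it was? No hydrogen changes place in this step. The ring remains five-membered. The dimethylamide group keeps its place on C9, the two methyl groups and the hydrogen on Si1 stay there, and C3, C4, C7 and C8 each keep their hydrogen.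

No structure was relaxed in a solvent: each number there rests on single points at the gas-phase geometries and is set against the gas phase; energies are electronic, at B3LYP-D3(BJ)/def2-SVP, the barrier counted from the minimum at the reactant end of the path; 0.5 kcal/mol or less counts as about the same.

For this step the calculation finds a barrier of 16.1 kcal/mol in the gas phase.

In acetonitrile the conductor-like model raises the barrier by 0.3 kcal/mol and SMD raises it by 0.4 kcal/mol: both count as about the same as in the gas phase.

In toluene the conductor-like model raises the barrier by 0.2 kcal/mol and SMD raises it by 0.3 kcal/mol: both count as about the same as in the gas phase.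

Between the two solvents in the conductor-like model the barrier differs by 0.1 kcal/mol, which counts as about the same.

Charges are IAO charges.

The labelled atoms are Si1 and the ring carbons C3, C4, C7, C8 and C9: at them Si1-C9 forms, Si1-C3 breaks, C3-C4 rises to a double bond, C8-C7 rises to a double bond, C9-C8 drops to a single bond and C7-C4 drops to a single bond.

Signs aside, the labelled atoms bear about as much charge at the transition state as at the reactant end of the path.

Of every 100 steps computed alike whose labelled atoms bear about as much charge, signs aside, at the transition state, acetonitrile in the conductor-like model lowers the barrier in 46, leaves it about the same in 36 and raises it in 18: this step is one of the 36 with about the same barrier; in SMD acetonitrile leaves this step's barrier about the same.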